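Let us start with what the drawing shows. In `CO[C:9](=[CH2:6])[O:5][CH2:1]/[CH:3]=[CH:4]/OC(F)(F)F` the carbon C9 carries a methoxy group, the methylene C6 and the oxygen O5. O5 is tied to the methylene C1, C1 to C3, and C4 at the other end of that alkene bears a trifluoromethoxy group. To reach `CO[C:9]([CH2:6][C@H:4](OC(F)(F)F)[CH:3]=[CH2:1])=[O:5]`, C6-C4 forms and O5-C1 breaks. C9-O5 rises to a double bond and C1-C3 rises to a double bond, while C6-C9 drops to a single bond and C3-C4 drops to a single bond. The six reacting atoms form a ring of six atoms at the transition state, and its shape is a boat.

What would we say before any number? The forecaster reasoned that the methoxy group on C9 should push electron density toward C6 and should ease the climb relative to an unsubstituted parent. It thought that the trifluoromethoxy group on C4 would change the climb hardly at all. The boat shape was expected to cost something against a chair, so the forecaster expected the two effects to cancel roughly. For the reaction energy, the forecaster argued that trading a weak carbon-oxygen single bond and the acetal alkene for a carbon-carbon single bond and an ester carbonyl should release a great deal of energy.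

Now we need a convention: energies are given in electronic energy at ωB97M-V/def2-TZVP//B3LYP-D3(BJ)/def2-SVP in the gas phase, unless something else is named, and a barrier is counted from the reactant at its lowest located minimum. For this saddle point the calculation finds a 27.9 kcal/mol barrier in electronic energy above the reactant at its lowest located minimum at ωB97M-V/def2-TZVP//B3LYP-D3(BJ)/def2-SVP in the gas phase. On the height of the climb, the blind forecast of 27.0 kcal/mol for the barrier in electronic energy above the reactant at its lowest located minimum at ωB97M-V/def2-TZVP//B3LYP-D3(BJ)/def2-SVP in the gas phase was 0.9 kcal/mol too low, which counts as a hit. The blind forecast of -27.0 kcal/mol for the reaction energy in electronic energy between the separate, relaxed molecules of the two sides at ωB97M-V/def2-TZVP//B3LYP-D3(BJ)/def2-SVP in the gas phase was 9.7 kcal/mol too high.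

We walk through the kinds of energy next. With the vibrations at rest included, going from electronic energy to electronic energy with zero-point energy at B3LYP-D3(BJ)/def2-SVP in the gas phase lowers the barrier, counted from the reactant at its lowest located minimum, by 1.6 kcal/mol. One rung on, going from electronic energy to enthalpy at B3LYP-D3(BJ)/def2-SVP in the gas phase lowers the barrier, counted from the reactant at its lowest located minimum, by 1.8 kcal/mol. Then comes the harmonic free energy, where going from electronic energy to free energy (harmonic, 1 atm) at B3LYP-D3(BJ)/def2-SVP in the gas phase moves the barrier, counted from the reactant at its lowest located minimum, by 0.9 kcal/mol, which counts as about the same. With the soft vibrations treated separately, going from electronic energy to free energy (low modes after Grimme, 1 atm) at B3LYP-D3(BJ)/def2-SVP in the gas phase lowers the barrier, counted from the reactant at its lowest located minimum, by 1.2 kcal/mol. The standard state of a free energy for a dissolved species is a fixed reference concentration of one mole per litre in place of a reference pressure. In that state our molecule faces a 26.6 kcal/mol barrier in free energy (low modes after Grimme, 1 M) above the reactant at its lowest located minimum at ωB97M-V/def2-TZVP//B3LYP-D3(BJ)/def2-SVP in the gas phase.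

There remains the starting point of the count. Following the path back from the saddle point to the minimum where it ends, we have a 24.2 kcal/mol barrier in electronic energy above the minimum at the reactant end of the path at ωB97M-V/def2-TZVP//B3LYP-D3(BJ)/def2-SVP in the gas phase.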